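`C/[N+:5]([CH2-:4])=[CH:8]\C#N.C/[CH:1]=[CH:6]/C=O>>C[N:5]1[CH2:4][C@@H:1](C)[C@H:6](C=O)[C@H:8]1C#N`

`C/[N+:5]([CH2-:4])=[CH:8]\C#N.C/[CH:1]=[CH:6]/C#N>>C[N:5]1[CH2:4][C@H:1](C)[C@@H:6](C#N)[C@@H:8]1C#N`

The pair shown is made of two reactions of a single class: each time, from left to right as drawn, a 1,3-dipolar cycloaddition of an azomethine ylide to an alkene.

Same in both: the azomethine ylide on the left, with a formally negative carbon C4, a formally positive N5 carrying a methyl group, and C8 carrying a cyano group and double-bonded to N5. Its left-hand partner is an alkene each time, with a methyl group on C1 and the varied group on C6. That group is a formyl group in the formyl member and a cyano group in the cyano member. Each right-hand side is one neutral molecule with a five-membered ring. Walking round it: N5, C4, C1, C6, C8, then back to N5. Two bonds are new on the right: C8-C6 and C4-C1. C6-C1 drops to a single bond. The double bond from nitrogen on the left is drawn single on the right, and both formal charges are gone. No pair of atoms bonded on the left ends up unbonded on the right. The changed group sits directly on C6 on both sides: on an alkene carbon on the left, on a ring carbon on the right. So it stands on an atom whose bonds change, at one end of the new C8-C6 bond and next to C1. In the cyano member the right-hand side therefore has cyano groups on two neighbouring ring carbons, C6 and C8.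

Two reaction energies within 1.0 kcal/mol of each other are too close to call; otherwise the more negative one is named as the lower; the four numbers rest on the structures optimised at B3LYP-D3(BJ)/def2-SVP, on which the harmonic frequencies are computed at the same level; the level B3LYP-D3(BJ)/def2-SVP and the gas phase are common to the four reaction energies; a reaction energy is, for both members, the difference between the separate, relaxed molecules of the two sides, left-hand side subtracted from right-hand side; zero-point correction means adding, for each molecule, the energy that its harmonic vibrations keep at absolute zero.

The reaction energies in electronic energy are -52.6 kcal/mol (the formyl member) and -51.0 kcal/mol (the cyano member); the two differ by 1.6 kcal/mol, with the formyl member the lower.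

The formyl member's reaction energy in the zero-point-corrected energy amounts to -47.6 kcal/mol, the cyano member's to -45.8 kcal/mol: the formyl member is lower in reaction energy by 1.8 kcal/mol.

Run the cyano member's reaction forwards and the formyl member's backwards, on paper: the energy of that exchange is the cyano member's reaction energy less the formyl member's.

The shifts from electronic energy to the zero-point-corrected energy are +5.0 kcal/mol (the formyl member) and +5.2 kcal/mol (the cyano member); that takes the difference from +1.6 kcal/mol to +1.8 kcal/mol: a change of 0.2 kcal/mol.

Within the class (603 counted pairs from 487 reactions), this change of the kind of energy shifts a reaction energy by 5.3 kcal/mol and the difference within a pair by 0.3 kcal/mol, median sizes; in eight pairs out of ten the difference changes by at most 0.7 kcal/mol; 488 pairs can be ranked in electronic energy, and in the zero-point-corrected energy the ranking is unchanged in 478, reversed in none and lost, as too close, in 10; this pair is one of the pairs counted for the class.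

For one more pair from the class, take the difference in the zero-point-corrected energy to be its value in electronic energy: within 0.7 kcal/mol of that value eight times out of ten; of the 488 ranked pairs the ranking survives in 478; one reaction energy alone shifts by 5.3 kcal/mol in the median, at least double the 0.3 kcal/mol of a difference; whether the harmonic treatment is right in itself, these counts do not say.

For this pair the rule is off by 0.2 kcal/mol, a miss within the 0.7 kcal/mol that covers eight pairs in ten; in electronic energy as in the zero-point-corrected energy, the lower reaction energy belongs to the formyl member.

How often such an estimate holds was counted on some computed cases of the class; for further cases it may hold less often.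

With the geometries unchanged, a better level, ωB97M-V/def2-TZVP, gives electronic reaction energies of -60.9 kcal/mol for the formyl member and -60.0 kcal/mol for the cyano member.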